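In the reaction as drawn, `FC(F)(F)[C:2]#[N+:8][O-:1].O=C1C=CC(=O)N1C[CH:3]=[CH2:9]>>O=C1C=CC(=O)N1C[C@@H:3]1[O:1][N:8]=[C:2](C(F)(F)F)[CH2:9]1`, a trifluoromethyl group sits directly on C2, C2 is bonded to N8, and N8 carries O1. On the other partner, C9 is a bare methylene end, while C3 bears a methylene link to the nitrogen of a maleimide ring. The ring double bond of that imide appears unchanged on both sides. Two bonds form, C2-C9 and O1-C3, while C9-C3 drops to a single bond and C2-N8 drops from a triple to a double bond. The product ring holds O1, N8, C2, C9 and C3, five atoms in all.

As drawn, from left to right, this step is a 1,3-dipolar cycloaddition of a nitrile oxide to an alkene.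

The forecaster reasoned that the trifluoromethyl group would make the dipole strongly electron-poor. It reasoned that the alkene would then give electrons into the dipole, and that the barrier should come out lower than for an alkyl or aryl nitrile oxide. For the overall change, the forecaster reasoned that two pi bonds would give way to two new sigma bonds. It expected the charge-separated dipole to be consumed. The forecaster concluded that the step should be strongly exothermic.

The first question is the height of the climb. The level is ωB97M-V/def2-TZVP//B3LYP-D3(BJ)/def2-SVP in the gas phase, the energies are given in electronic energy and a barrier is counted from the separated molecules, unless something else is named. The calculation finds a barrier of 9.1 kcal/mol in electronic energy above the separated molecules at ωB97M-V/def2-TZVP//B3LYP-D3(BJ)/def2-SVP in the gas phase for this saddle point. The blind forecast of 10.0 kcal/mol for the barrier in electronic energy above the separated molecules at ωB97M-V/def2-TZVP//B3LYP-D3(BJ)/def2-SVP in the gas phase was 0.9 kcal/mol too high, which counts as a hit.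

That figure is one of several correct values for the same saddle point. Zero-point motion brings a barrier of 9.9 kcal/mol in electronic energy with zero-point energy above the separated molecules at ωB97M-V/def2-TZVP//B3LYP-D3(BJ)/def2-SVP in the gas phase. The enthalpy of activation is the heat content of the saddle point minus that of the separated molecules, with zero-point and thermal energy included. In that quantity the step has a barrier of 9.5 kcal/mol in enthalpy above the separated molecules at ωB97M-V/def2-TZVP//B3LYP-D3(BJ)/def2-SVP in the gas phase. Free energy brings a barrier of 23.1 kcal/mol in free energy (harmonic, 1 atm) above the separated molecules at ωB97M-V/def2-TZVP//B3LYP-D3(BJ)/def2-SVP in the gas phase. The treatment of the low modes then leads to a barrier of 24.1 kcal/mol in free energy (low modes after Grimme, 1 atm) above the separated molecules at ωB97M-V/def2-TZVP//B3LYP-D3(BJ)/def2-SVP in the gas phase. At B3LYP-D3(BJ)/def2-SVP in the gas phase, free energy (low modes after Grimme, 1 atm) in place of electronic energy raises the barrier, counted from the separated molecules, by 15.0 kcal/mol. A change of standard state gives a barrier of 21.2 kcal/mol in free energy (harmonic, 1 M) above the separated molecules at ωB97M-V/def2-TZVP//B3LYP-D3(BJ)/def2-SVP in the gas phase, and the same change with the low-mode treatment gives a barrier of 22.2 kcal/mol in free energy (low modes after Grimme, 1 M) above the separated molecules at ωB97M-V/def2-TZVP//B3LYP-D3(BJ)/def2-SVP in the gas phase.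

The method can be varied while the structures stay fixed. Keeping the structures of the saddle point and of the minima on both sides as B3LYP-D3(BJ)/def2-SVP gave them, the barrier in electronic energy above the separated molecules in the gas phase is 3.6 kcal/mol at B3LYP-D3(BJ)/def2-SVP, 9.3 kcal/mol at B3LYP/6-31G(d), 11.4 kcal/mol at M06-2X/def2-TZVP, 7.4 kcal/mol at PBE0-D3(BJ)/def2-TZVP and 9.1 kcal/mol at ωB97M-V/def2-TZVP. The level that supplied the geometries is the reference for three shifts. From B3LYP-D3(BJ)/def2-SVP to B3LYP/6-31G(d)//B3LYP-D3(BJ)/def2-SVP the barrier, counted from the separated molecules, rises by 5.7 kcal/mol; both barriers are in electronic energy in the gas phase. In the same comparison, from B3LYP-D3(BJ)/def2-SVP to M06-2X/def2-TZVP//B3LYP-D3(BJ)/def2-SVP the barrier, counted from the separated molecules, rises by 7.8 kcal/mol; both barriers are in electronic energy in the gas phase. The third shift completes the comparison: from B3LYP-D3(BJ)/def2-SVP to PBE0-D3(BJ)/def2-TZVP//B3LYP-D3(BJ)/def2-SVP the barrier, counted from the separated molecules, rises by 3.8 kcal/mol; both barriers are in electronic energy in the gas phase.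

The step leads to the isoxazoline ring. The path has a reaction energy that comes to -52.5 kcal/mol in electronic energy between the minima at the two ends of the path at ωB97M-V/def2-TZVP//B3LYP-D3(BJ)/def2-SVP in the gas phase. The geometry's own method has a reaction energy that comes to -43.2 kcal/mol in electronic energy between the minima at the two ends of the path at B3LYP-D3(BJ)/def2-SVP in the gas phase. The step has a reaction energy that comes to -59.7 kcal/mol in electronic energy between the separate, relaxed molecules of the two sides at ωB97M-V/def2-TZVP//B3LYP-D3(BJ)/def2-SVP in the gas phase. The blind forecast of -47.0 kcal/mol for the reaction energy in electronic energy between the separate, relaxed molecules of the two sides at ωB97M-V/def2-TZVP//B3LYP-D3(BJ)/def2-SVP in the gas phase was 12.7 kcal/mol too high.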